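The first thing the forecaster thought on seeing `O[C@H:9]([C:2]#[N:7])[C:8]#[CH:4]>>O[CH:9]=[C:8]=[CH:4][N+:7]#[C-:2]` was that the cyano group would travel along the three-carbon chain and would turn round on the way, letting go with its carbon end and attaching with its nitrogen end.

It is worth writing out what the drawing alone gives. On the left, C9 carries the hydroxyl group, one hydrogen, the cyano carbon C2 and the alkyne carbon C8, and C8 is triply bonded to the terminal carbon C4. On the right, C9, C8 and C4 form a chain of two double bonds, with the hydroxyl group still on C9 and N7 now on C4. C2 is the terminal carbon of the isocyano group there, formally negative next to a formally positive N7. C9-C2 breaks and C4-N7 forms. C8-C4 drops to a double bond and C9-C8 rises to a double bond. C2 and N7 are drawn triply bonded on both sides. Counting C9, C2, N7, C4 and C8, the reacting atoms form a ring of five atoms at the transition state.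

The forecaster pictured the cyanide piece as a nearly detached anion bridging a cationic three-carbon unit. It thought electrostatics and weak overlap at both ends would hold that ring together. The forecaster expected both partial bonds to be long at the saddle point. It expected C9-C2 to be well stretched and C4-N7 to be still some way from its final length. A lone pair on the hydroxyl oxygen should feed the carbon framework, and the forecaster argued that this would make the charge-separated arrangement cheaper. Even so, the forecaster reasoned that losing the bond to the cyano group would be costly, since the forming contact would repay only part of it and the alkyne would be disturbed as well. It concluded that the lost bond and the gained bond should both be partly made. With the heavy atoms expected roughly midway between the two arrangements, the forecaster judged the saddle point central.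

On to the calculation. Unless something else is named, an energy here is an electronic energy at M06-2X/def2-TZVP on geometries from B3LYP-D3(BJ)/def2-SVP in the gas phase, and a barrier is counted from the minimum at the reactant end of the path. With the saddle point and the minima on both sides kept as optimised at B3LYP-D3(BJ)/def2-SVP, the barrier in electronic energy above the minimum at the reactant end of the path in the gas phase comes to 75.8 kcal/mol at B3LYP-D3(BJ)/def2-SVP, 77.1 kcal/mol at ωB97M-V/def2-TZVP and 80.6 kcal/mol at M06-2X/def2-TZVP. The blind forecast of 48.0 kcal/mol for the barrier in electronic energy above the minimum at the reactant end of the path at M06-2X/def2-TZVP//B3LYP-D3(BJ)/def2-SVP in the gas phase came out 32.6 kcal/mol too low. The step also has a reaction energy in electronic energy between the minima at the two ends of the path at M06-2X/def2-TZVP//B3LYP-D3(BJ)/def2-SVP in the gas phase that comes to 10.3 kcal/mol. The path has a single stage.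

Lengths now. Take the carbon-carbon bond to the cyano group: the optimised structures have C9-C2 at 1.49 Å at the reactant end of the path and C9-C2 at 2.54 Å at the transition state. The forecast of 2.20 Å for C9-C2 came out 0.34 Å too short. For the carbon-nitrogen contact, the calculation has C4-N7 at 1.38 Å at the product end of the path and C4-N7 at 2.36 Å at the transition state. The forecast of 2.10 Å for C4-N7 came out 0.26 Å too short.

Now bonds and charges: by bond order is meant the Wiberg bond order in the IAO basis, by charge the IAO charge, at B3LYP-D3(BJ)/def2-SVP. The cyano carbon carries a charge of 0.11 e on C2 at the reactant end of the path and a charge of -0.27 e on C2 at the transition state. The nitrogen bonded to it carries a charge of -0.20 e on N7 at the reactant end of the path and a charge of -0.38 e on N7 at the transition state. On the chain, the hydroxyl-bearing carbon has a charge of 0.07 e on C9 at the reactant end of the path and a charge of 0.27 e on C9 at the transition state. The alkyne end has a charge of -0.18 e on C4 at the reactant end of the path and a charge of 0.06 e on C4 at the transition state.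

The three bonds that only change order come out with C2-N7 with a bond order of 2.75, C9-C8 with a bond order of 1.28 and C8-C4 with a bond order of 2.43. The bond that breaks and the bond that forms come out with C9-C2 with a bond order of 0.20 and C4-N7 with a bond order of 0.15. How far have those two come? C9-C2 has covered 80% of the way to its product bond order, and C4-N7 has covered 13% of the way to its product bond order. The two forming and breaking bonds have made 47% of their change in bond order on average. At the transition state, C9-C2 is further along than C4-N7, and along the path C9-C2 changes before C4-N7. The blind forecast that the transition state would be central holds: the saddle point is central.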